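Read from the structures as drawn, `N#C[C:2]1=[CH:7][CH:6]=[CH:9]C1.FC(F)(F)[CH:8]=[O:5]>>N#C[C@:2]12C[C@H:9]([CH:6]=[CH:7]1)[C@H:8](C(F)(F)F)[O:5]2` places a cyano group on C2 and a trifluoromethyl group on C8, and a ring methylene stands next to both C2 and C9. The step drawn here, read from left to right, is a hetero-Diels-Alder reaction of a diene with a heterodienophile. The diene `N#C[C:2]1=[CH:7][CH:6]=[CH:9]C1` is a five-membered carbon ring with double bonds between C2 and C7 and between C6 and C9, which makes C2 and C9 its two termini. The partner `[O:5]=[CH:8]C(F)(F)F` is trifluoroacetaldehyde: C8 is its carbonyl carbon, with one hydrogen, and O5 is its carbonyl oxygen. Two bonds form: C9-C8 joins carbon to carbon, and C2-O5 joins the cyano-bearing ring carbon to oxygen. C8-O5 drops to a single bond, C7-C2 and C9-C6 each drop to a single bond, and C6-C7 rises to a double bond. New in `N#C[C@@:2]12[CH:7]=[CH:6][C@@H:9](C1)[C@H:8](C(F)(F)F)[O:5]2` is a six-membered ring containing O5, bridged by the methylene carbon; C2 now bears O5 beside its cyano group, and C8 bears O5 and C9 beside its hydrogen and trifluoromethyl group. Gas phase, electronic energies, barriers from the separated molecules; the geometries come from B3LYP-D3(BJ)/def2-SVP. 16.6 kcal/mol at M06-2X/def2-TZVP, 15.6 kcal/mol at ωB97M-V/def2-TZVP: this step's barrier moves by -1.0 kcal/mol between the two. For that change the class's median is -0.2 kcal/mol over 630 steps computed alike; eight of ten lie between -1.2 kcal/mol and +0.7 kcal/mol; this step lies inside that span. In the median the class hardly moves, by -0.2 kcal/mol: what matters is the allowance; take the barrier at M06-2X/def2-TZVP of a next step computed alike and add the median of its class; the barrier at ωB97M-V/def2-TZVP should lie within 1.0 kcal/mol of that: of the steps counted, eight of ten or more bear that out. Left as it stands, this step's 16.6 kcal/mol at M06-2X/def2-TZVP lies 1.0 kcal/mol from its barrier at ωB97M-V/def2-TZVP; once the median is added the distance is 0.8 kcal/mol (the sum: 16.4 kcal/mol): within the allowance. This step is itself among the 630 steps counted.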